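The starting molecule, `CN(C)c1ccc([C@H:4]([CH:5]=[CH2:8])[O:6][C:2]#[N:9])cc1`, has its reacting atoms gathered around one stereogenic carbon. C4 carries a hydrogen atom, a dimethylaminophenyl ring, the vinyl group C5-C8 and the oxygen O6. That oxygen belongs to a cyanate group, in which O6 is singly bonded to C2 and C2 is triply bonded to N9. Two chain ends stand out: N9 is the end of the cyanate group and the methylene carbon C8 is the end of the vinyl group. Counted from C8 through C5, C4, O6 and C2 to N9, the chain holds six atoms. The reaction in question joins these ends: `CN(C)c1ccc([C@H:4]([CH:5]=[CH2:8])[O:6][C:2]#[N:9])cc1>>CN(C)c1ccc(/[CH:4]=[CH:5]/[CH2:8][N:9]=[C:2]=[O:6])cc1`. N9-C8 forms and O6-C4 breaks. C5-C8 drops to a single bond and C4-C5 rises to a double bond. C2-O6 rises to a double bond and N9-C2 drops to a double bond, which leaves an isocyanate group on the former methylene carbon. At the transition state the reacting atoms form a ring of six atoms on either path.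

The fork lies in the alkene. Both paths make and break the same bonds, from the same reactant. One path leads to the E-alkene `CN(C)c1ccc(/[CH:4]=[CH:5]/[CH2:8][N:9]=[C:2]=[O:6])cc1` and the other to the Z-alkene `CN(C)c1ccc(/[CH:4]=[CH:5]\[CH2:8][N:9]=[C:2]=[O:6])cc1`. The two products differ only in the arrangement across the new C4-C5 double bond.

From the structures alone, the contest would lie in the placement of the aryl ring on C4. The forecaster pictured a chair-like array of the six atoms. A pseudo-equatorial ring on C4 would lead to the E-alkene, and a pseudo-axial ring would lead to the Z-alkene. The forecaster reasoned that a pseudo-axial ring would collide with the hydrogen atoms on C8 and with the cyanate fragment. It reasoned that such a ring would also have to twist out of conjugation with the forming C4-C5 double bond. A pseudo-equatorial ring should stay roughly coplanar with that forming bond and should avoid these contacts. The forecaster expected that the E-alkene path would have the lower barrier. The forecaster judged that the gap would be the usual one between an equatorial and an axial aryl group plus the lost conjugation.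

For the energies, unless something else is named, an energy here is an electronic energy at ωB97M-V/def2-TZVP on geometries from B3LYP-D3(BJ)/def2-SVP in the gas phase and a barrier is counted from the reactant at its lowest located minimum. On the ordering of the two paths, the blind forecast that the E-alkene path would have the lower barrier holds: the barrier in electronic energy above the reactant at its lowest located minimum at ωB97M-V/def2-TZVP//B3LYP-D3(BJ)/def2-SVP in the gas phase on the E-alkene path, 11.8 kcal/mol, is lower than that on the Z-alkene path, 16.1 kcal/mol. The blind forecast of 3.0 kcal/mol for the gap by which the E-alkene path would lie below the other, both barriers taken in electronic energy above the reactant at its lowest located minimum at ωB97M-V/def2-TZVP//B3LYP-D3(BJ)/def2-SVP in the gas phase, came out 1.3 kcal/mol too small, which counts as a hit.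

In the calculation, the E-alkene path is favoured over the Z-alkene path, of the paths computed, and the barrier in electronic energy above the reactant at its lowest located minimum at ωB97M-V/def2-TZVP//B3LYP-D3(BJ)/def2-SVP in the gas phase of the Z-alkene path lies 4.3 kcal/mol above that of the E-alkene path. Each path ends in its own alkene, and the reaction energy in electronic energy between the reactant and the product, each at its lowest located minimum at ωB97M-V/def2-TZVP//B3LYP-D3(BJ)/def2-SVP in the gas phase on the E-alkene path, -27.8 kcal/mol, is lower than that on the Z-alkene path, -26.4 kcal/mol.

The next question concerns the two saddle points themselves. The bond orders are of Wiberg's kind, in the IAO basis and the charges are IAO charges, at B3LYP-D3(BJ)/def2-SVP. With these measures in hand, the transition state is early in both paths. Turning to the two drawn bond changes on the first path, at the E-alkene transition state, N9-C8 is less advanced than O6-C4. The second path receives the same question, and at the Z-alkene transition state, O6-C4 is further along than N9-C8. Set side by side, the two paths are about the same in the mean share of their change in bond order that the two forming and breaking bonds have made, the charge on N9, the charge on O6, the charge on C4, the charge on C8 and the synchronicity, all at the transition state. A last comparison comes from the method that supplied the geometries: the barrier in electronic energy above the reactant at its lowest located minimum at B3LYP-D3(BJ)/def2-SVP in the gas phase on the Z-alkene path, 9.1 kcal/mol, is higher than that on the E-alkene path, 6.2 kcal/mol.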